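The bonds that have to be made and broken are read off the reaction as drawn: `CO[C@@H:1]1[C:9](=O)[CH:4]=[C:8]1c1ccc(Br)cc1>>CO/[CH:1]=[C:8](/c1ccc(Br)cc1)[CH:4]=[C:9]=O`. No pair of atoms that stands apart in the reactant is joined in the product, and the one bond that breaks is C9-C1. The other three bonds named here stay in place and change their order. C9-C4 rises to a double bond. C8-C1 rises to a double bond, and C4-C8 drops to a single bond.

In the reactant the ring has four atoms: C1, C9, C4 and C8. C9 is the carbonyl carbon. C1 is the saturated ring carbon, with the methoxy group, one hydrogen and its bonds to C9 and C8. C8 carries the bromophenyl group and C4 carries one hydrogen, and these two share the ring's double bond. C9-C1 breaks, so the ring opens and the four carbons become a chain that runs C1, C8, C4, C9 and ends in the oxygen on C9. That end of the chain is a ketene, with C9 doubly bonded to both C4 and its oxygen.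

Two curved arrows connect the drawings: the electron pair of C9-C1 passes into C8-C1, and one pair of C4-C8 passes into C9-C4. C1 is a stereocentre in the reactant as drawn; in the product it is an alkene carbon with the methoxy group and one hydrogen, and the stereocentre is gone. The product is drawn with the methoxy oxygen on the same side of the C8-C1 double bond as C4, and the bromophenyl group on the other side. No atom of the bromophenyl group or of the methoxy group bears a label. What does it cost to pass from the ring to the chain?

No structure was relaxed in a solvent: each number there rests on single points at the gas-phase geometries and is set against the gas phase; energies are electronic, at B3LYP-D3(BJ)/def2-SVP, the barrier counted from the minimum at the reactant end of the path; 0.5 kcal/mol or less counts as about the same. The calculation gives the ring opening a barrier of 33.2 kcal/mol in the gas phase. In acetonitrile the conductor-like model raises the barrier by 1.1 kcal/mol and SMD raises it by 1.4 kcal/mol. In toluene the conductor-like model raises the barrier by 0.6 kcal/mol and SMD raises it by 1.0 kcal/mol. Between the two solvents in the conductor-like model the barrier differs by 0.5 kcal/mol, which counts as about the same. The charges are IAO charges. The labelled atoms are the carbons C1, C4, C8 and C9 of the reactant as drawn, and at them C9-C1 breaks, C9-C4 rises to a double bond, C8-C1 rises to a double bond and C4-C8 drops to a single bond. Signs aside, the labelled atoms bear about as much charge at the transition state as at the reactant end of the path. Take 100 steps computed alike whose labelled atoms bear about as much charge, signs aside, at the transition state: acetonitrile in the conductor-like model lowers the barrier in 48 of them, leaves it about the same in 35 and raises it in 17; this step is among the 17 with the higher barrier; in SMD acetonitrile raises this step's barrier.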